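Start with the groups on the reacting atoms. In `Br[C:6]([CH:9]=[CH2:4])=[CH2:1]` the bromine sits on C6, an inner carbon of the four-carbon chain C1, C6, C9, C4; the two ends, C1 and C4, are methylene carbons. In `O=C1OC[CH:5]=[CH:8]1` the reacting pair is C5 and C8, both members of a five-membered lactone ring. C8 is bonded to the carbonyl carbon, C5 to the ring methylene next to the ring oxygen.

Which bonds have to change to reach `O=C1OC[C@@H:5]2[CH2:4][CH:9]=[C:6](Br)[CH2:1][C@H:8]12`? C4-C5 forms and C1-C8 forms. C4-C9 drops to a single bond, as do C6-C1 and C5-C8, while C9-C6 rises to a double bond. The bromine stays on C6, now an alkene carbon of the new six-membered carbocycle, which shares C5 and C8 with the lactone.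

What shape does the saddle point have? The reacting atoms form a ring of six atoms there, and the approach is endo. The saddle point and the minima on both sides were optimised at B3LYP-D3(BJ)/def2-SVP; every other level is a single point on those structures.

How high is the barrier at the geometry's own level? As a convention, what follows is electronic energy at B3LYP-D3(BJ)/def2-SVP in the gas phase wherever nothing else is named, with each barrier counted from the separated molecules. The optimisation itself yields a 13.8 kcal/mol barrier in electronic energy above the separated molecules at B3LYP-D3(BJ)/def2-SVP in the gas phase.

What do the other levels give for the same step? Leaving the basis set alone, the calculation finds a 24.5 kcal/mol barrier in electronic energy above the separated molecules at B3LYP/def2-SVP//B3LYP-D3(BJ)/def2-SVP in the gas phase. Also in this basis set there is a 17.9 kcal/mol barrier in electronic energy above the separated molecules at ωB97X-D/def2-SVP//B3LYP-D3(BJ)/def2-SVP in the gas phase.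

And with the other basis set? One level returns a 20.3 kcal/mol barrier in electronic energy above the separated molecules at M06-2X/def2-TZVP//B3LYP-D3(BJ)/def2-SVP in the gas phase. Next comes a 15.8 kcal/mol barrier in electronic energy above the separated molecules at PBE0-D3(BJ)/def2-TZVP//B3LYP-D3(BJ)/def2-SVP in the gas phase. The remaining level has a 20.8 kcal/mol barrier in electronic energy above the separated molecules at ωB97M-V/def2-TZVP//B3LYP-D3(BJ)/def2-SVP in the gas phase.

How do the reaction energies come out? At the geometry's own level the result is a reaction energy of -45.2 kcal/mol in electronic energy between the separate, relaxed molecules of the two sides at B3LYP-D3(BJ)/def2-SVP in the gas phase. One of the single points gives a reaction energy of -44.8 kcal/mol in electronic energy between the separate, relaxed molecules of the two sides at ωB97M-V/def2-TZVP//B3LYP-D3(BJ)/def2-SVP in the gas phase.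

How far does each barrier stand from that of the geometry's own level? In the same order of levels, going from B3LYP-D3(BJ)/def2-SVP to B3LYP/def2-SVP//B3LYP-D3(BJ)/def2-SVP, in electronic energy in the gas phase, raises the barrier, counted from the separated molecules, by 10.7 kcal/mol. Going from B3LYP-D3(BJ)/def2-SVP to ωB97X-D/def2-SVP//B3LYP-D3(BJ)/def2-SVP, in electronic energy in the gas phase, raises the barrier, counted from the separated molecules, by 4.0 kcal/mol. Going from B3LYP-D3(BJ)/def2-SVP to M06-2X/def2-TZVP//B3LYP-D3(BJ)/def2-SVP, in electronic energy in the gas phase, raises the barrier, counted from the separated molecules, by 6.5 kcal/mol. Going from B3LYP-D3(BJ)/def2-SVP to PBE0-D3(BJ)/def2-TZVP//B3LYP-D3(BJ)/def2-SVP, in electronic energy in the gas phase, raises the barrier, counted from the separated molecules, by 1.9 kcal/mol. Going from B3LYP-D3(BJ)/def2-SVP to ωB97M-V/def2-TZVP//B3LYP-D3(BJ)/def2-SVP, in electronic energy in the gas phase, raises the barrier, counted from the separated molecules, by 7.0 kcal/mol.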